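`COC(=O)[C:5]#[N+:7][N-:4]C.COC(=O)C[C:1]#[C:2]C`

Which bonds change in the step drawn here, and what barrier does the calculation give for it? An ester group stands on C5 and a methyl group on N4 of one reactant, and a methyl group stands on C2 and a methylene group bearing a second ester group on C1 of the other, in `COC(=O)[C:5]#[N+:7][N-:4]C.COC(=O)C[C:1]#[C:2]C>>COC(=O)C[c:1]1[c:5](C(=O)OC)[n:7][n:4](C)[c:2]1C`. As drawn, from left to right, this step is a 1,3-dipolar cycloaddition of a nitrile imine to an alkyne. The nitrile imine `C[N-:4][N+:7]#[C:5]C(=O)OC` is an open chain of C5, N7 and N4, with a formal positive charge on N7 and a formal negative charge on N4. N7 carries no substituent. In the alkyne `C[C:2]#[C:1]CC(=O)OC`, C1 and C2 are the alkyne carbons, and neither bears a hydrogen. Two bonds form: C5-C1 joins the ester-bearing carbon of the nitrile imine to the alkyne carbon with the methylene group, and N4-C2 joins the methylated nitrogen to the alkyne carbon with the methyl group. The product `COC(=O)C[c:1]1[c:5](C(=O)OC)[n:7][n:4](C)[c:2]1C` carries no formal charge, and its five-membered pyrazole ring runs through C1, C5, N7, N4 and C2, with C5-N7 and C1-C2, drawn as triple bonds in the reactants, among its ring bonds. The structures are the gas-phase ones throughout, and a solvent model is laid on them in single-point calculations; barriers are heights above the separated molecules; the level is B3LYP-D3(BJ)/def2-SVP throughout, and the kind of energy is electronic. This step has a barrier of 3.4 kcal/mol in the gas phase and one of 6.8 kcal/mol in a conductor-like polarizable continuum model of acetonitrile; that makes a shift of +3.4 kcal/mol. Among the steps counted for the class, 341 in all, the shifts centre on a median of +2.1 kcal/mol, with eight of ten inside +1.3 kcal/mol to +3.1 kcal/mol; this step is one of the counted; it lies above that span. Where a further step of this class comes in, the barrier in the conductor-like model of acetonitrile is estimated as the one in the gas phase plus 2.1 kcal/mol; the margin on that is 1.0 kcal/mol, the farthest that the span runs from its median; what the margin covers is the shift's spread among the counted steps, not a model's error. Carried out on this step, the rule gives 3.4 kcal/mol plus 2.1 kcal/mol, that is 5.5 kcal/mol, while the conductor-like model of acetonitrile gives 6.8 kcal/mol, and that leaves 1.3 kcal/mol, outside the margin; had nothing been added, 3.4 kcal/mol would lie between the two.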